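How high is the barrier of the step below, and how does that number depend on the kind of energy, the level of theory and the medium?

The first partner, `[cH:2]1[cH:7][n:5][n:9][cH:11][n:3]1`, is a six-membered ring with three nitrogens. Among its reacting atoms, C7 has N5 and C2 as neighbours, and C11 stands between N9 and N3. The second partner, `C=CC[CH:6]=[CH2:1]`, has a terminal alkene: C1 is a methylene end, and C6 carries an allyl group. The two partners react as `[cH:2]1[cH:7][n:5][n:9][cH:11][n:3]1.C=CC[CH:6]=[CH2:1]>>C=CC[C@@H:6]1[C@H:11]2[N:9]=[N:5][C@H:7]([CH:2]=[N:3]2)[CH2:1]1`. C7-C1 forms, and C11-C6 forms. N5-N9 rises to a double bond, C2-N3 rises to a double bond, and C1-C6 drops to a single bond.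

As drawn, from left to right, this step is a Diels-Alder reaction of an azine with an alkene.

The forecaster reasoned that the ring must give up its aromatic stabilization at the transition state. The forecaster judged that the plain monosubstituted alkene lacked a strong donor to speed the addition. The forecaster concluded that the barrier would lie somewhat above that of comparable carbocyclic partners. The forecaster reasoned that turning two pi bonds into two sigma bonds would release energy. The forecaster thought that the lost ring stabilization and the new bridged bicycle would offset part of that gain. The forecaster concluded that the products would lie below the separated molecules.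

The barrier needs a convention: energies are given in electronic energy at ωB97M-V/def2-TZVP//B3LYP-D3(BJ)/def2-SVP in the gas phase and a barrier is counted from the separated molecules, unless something else is named. The calculation finds a 19.6 kcal/mol barrier in electronic energy above the separated molecules at ωB97M-V/def2-TZVP//B3LYP-D3(BJ)/def2-SVP in the gas phase. The blind forecast of 27.0 kcal/mol for the barrier in electronic energy above the separated molecules at ωB97M-V/def2-TZVP//B3LYP-D3(BJ)/def2-SVP in the gas phase was 7.4 kcal/mol too high.

Now the kind of energy. With zero-point energy the step has a 21.4 kcal/mol barrier in electronic energy with zero-point energy above the separated molecules at ωB97M-V/def2-TZVP//B3LYP-D3(BJ)/def2-SVP in the gas phase. Enthalpy yields a 20.5 kcal/mol barrier in enthalpy above the separated molecules at ωB97M-V/def2-TZVP//B3LYP-D3(BJ)/def2-SVP in the gas phase. The free energy of activation is the difference in free energy between the saddle point and the starting molecules at a given temperature and standard state. The harmonic treatment comes to a 34.2 kcal/mol barrier in free energy (harmonic, 1 atm) above the separated molecules at ωB97M-V/def2-TZVP//B3LYP-D3(BJ)/def2-SVP in the gas phase. Grimme's treatment of the low modes yields a 34.5 kcal/mol barrier in free energy (low modes after Grimme, 1 atm) above the separated molecules at ωB97M-V/def2-TZVP//B3LYP-D3(BJ)/def2-SVP in the gas phase. The other standard state brings a 32.3 kcal/mol barrier in free energy (harmonic, 1 M) above the separated molecules at ωB97M-V/def2-TZVP//B3LYP-D3(BJ)/def2-SVP in the gas phase and a 32.6 kcal/mol barrier in free energy (low modes after Grimme, 1 M) above the separated molecules at ωB97M-V/def2-TZVP//B3LYP-D3(BJ)/def2-SVP in the gas phase.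

Next comes the level of theory, on unchanged geometries: with the saddle point and the minima on both sides kept as optimised at B3LYP-D3(BJ)/def2-SVP, the barrier in electronic energy above the separated molecules in the gas phase comes to 15.7 kcal/mol at B3LYP-D3(BJ)/def2-SVP, 24.1 kcal/mol at B3LYP/6-31G(d), 14.9 kcal/mol at PBE0-D3(BJ)/def2-TZVP, 21.7 kcal/mol at ωB97X-D/def2-TZVP and 19.6 kcal/mol at ωB97M-V/def2-TZVP. Set against the geometry's own level, going from B3LYP-D3(BJ)/def2-SVP to B3LYP/6-31G(d)//B3LYP-D3(BJ)/def2-SVP, in electronic energy in the gas phase, raises the barrier, counted from the separated molecules, by 8.4 kcal/mol. Likewise, going from B3LYP-D3(BJ)/def2-SVP to ωB97X-D/def2-TZVP//B3LYP-D3(BJ)/def2-SVP, in electronic energy in the gas phase, raises the barrier, counted from the separated molecules, by 6.0 kcal/mol. Then going from B3LYP-D3(BJ)/def2-SVP to PBE0-D3(BJ)/def2-TZVP//B3LYP-D3(BJ)/def2-SVP, in electronic energy in the gas phase, moves the barrier, counted from the separated molecules, by 0.8 kcal/mol: the two values count as about the same.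

Solvent enters through continuum models. Going from the gas phase to a conductor-like polarizable continuum model of acetonitrile at B3LYP-D3(BJ)/def2-SVP, in electronic energy, moves the barrier, counted from the separated molecules, by 0.1 kcal/mol: the two values count as about the same, and going from the gas phase to the SMD (solvation model based on density) continuum model of acetonitrile at B3LYP-D3(BJ)/def2-SVP, in electronic energy, moves the barrier, counted from the separated molecules, by 0.8 kcal/mol: the two values count as about the same. Going from the gas phase to a conductor-like polarizable continuum model of toluene at B3LYP-D3(BJ)/def2-SVP, in electronic energy, moves the barrier, counted from the separated molecules, by 0.0 kcal/mol: the two values count as about the same, and going from the gas phase to the SMD (solvation model based on density) continuum model of toluene at B3LYP-D3(BJ)/def2-SVP, in electronic energy, raises the barrier, counted from the separated molecules, by 1.7 kcal/mol.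

This leaves the destination of the step. The step has a -20.4 kcal/mol reaction energy in electronic energy between the separate, relaxed molecules of the two sides at ωB97M-V/def2-TZVP//B3LYP-D3(BJ)/def2-SVP in the gas phase. The blind forecast of -12.0 kcal/mol for the reaction energy in electronic energy between the separate, relaxed molecules of the two sides at ωB97M-V/def2-TZVP//B3LYP-D3(BJ)/def2-SVP in the gas phase was 8.4 kcal/mol too high. The path has a -17.3 kcal/mol reaction energy in electronic energy between the minima at the two ends of the path at ωB97M-V/def2-TZVP//B3LYP-D3(BJ)/def2-SVP in the gas phase. The path also has a -12.5 kcal/mol reaction energy in electronic energy between the minima at the two ends of the path at B3LYP-D3(BJ)/def2-SVP in the gas phase.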